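In `C[N+:3](=[CH2:9])[N-:6]C(=O)C(F)(F)F` the methylene carbon C9 is double-bonded to N3, which also carries a methyl group. N6 has the formal negative charge and bears the trifluoroacetyl group. In `c1coc(C[C:2]#[CH:5])n1` the terminal carbon C5 carries one hydrogen, and C2 carries a methylene link to an oxazole ring.

What do these two molecules make? Drawn as a whole, the step is `C[N+:3](=[CH2:9])[N-:6]C(=O)C(F)(F)F.c1coc(C[C:2]#[CH:5])n1>>C[N:3]1[CH2:9][CH:5]=[C:2](Cc2ncco2)[N:6]1C(=O)C(F)(F)F`. As drawn, from left to right, this step is a 1,3-dipolar cycloaddition of an azomethine imine to an alkyne. Two bonds form, C9-C5 and N6-C2. C9-N3 drops to a single bond, and C5-C2 goes from triple to double. The product holds a five-membered ring.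

What would one expect of the climb from the structures alone? The forecaster reasoned that the trifluoroacetyl group would lower the energy of the dipole and take nucleophilicity from N6. It reasoned that the alkyne was unactivated and that neither molecule would be polarized toward the other. The forecaster concluded that the barrier would be raised on both counts.

And what of the energy of the whole step? The forecaster reasoned that turning the triple bond into a double bond would release much energy, and that the step would be strongly exothermic.

How high is the barrier, then? Unless something else is named, barriers are counted from the separated molecules and given in electronic energy, in the gas phase, at ωB97M-V/def2-TZVP//B3LYP-D3(BJ)/def2-SVP. The saddle point of this step lies at an 11.8 kcal/mol barrier above the separated molecules, in electronic energy at ωB97M-V/def2-TZVP//B3LYP-D3(BJ)/def2-SVP in the gas phase. The blind forecast of 21.0 kcal/mol for the barrier in electronic energy above the separated molecules at ωB97M-V/def2-TZVP//B3LYP-D3(BJ)/def2-SVP in the gas phase came out 9.2 kcal/mol too high.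

Does that figure depend on the level of theory? Here the geometries stay fixed while the energy method changes. One set of structures, the saddle point and the minima on both sides as optimised at B3LYP-D3(BJ)/def2-SVP, gives a barrier in electronic energy above the separated molecules in the gas phase of 5.3 kcal/mol at B3LYP-D3(BJ)/def2-SVP, 4.7 kcal/mol at B3LYP-D3(BJ)/6-31G(d), 11.7 kcal/mol at M06-2X/6-311+G(d,p), 9.0 kcal/mol at M06-2X/6-31G(d) and 11.8 kcal/mol at ωB97M-V/def2-TZVP. Each value can also be set against the level that produced the geometries. With B3LYP-D3(BJ)/def2-SVP as the reference, B3LYP-D3(BJ)/6-31G(d)//B3LYP-D3(BJ)/def2-SVP moves the barrier, counted from the separated molecules, by no more than 0.6 kcal/mol, in electronic energy in the gas phase: the two values count as about the same. Two further comparisons come next. With B3LYP-D3(BJ)/def2-SVP as the reference, M06-2X/6-31G(d)//B3LYP-D3(BJ)/def2-SVP gives a barrier, counted from the separated molecules, that is 3.7 kcal/mol higher, in electronic energy in the gas phase. With B3LYP-D3(BJ)/def2-SVP as the reference, M06-2X/6-311+G(d,p)//B3LYP-D3(BJ)/def2-SVP gives a barrier, counted from the separated molecules, that is 6.4 kcal/mol higher, in electronic energy in the gas phase.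

Where does the step lead? The path ends with a reaction energy that comes to -64.4 kcal/mol between the minima at the two ends of the path, in electronic energy at ωB97M-V/def2-TZVP//B3LYP-D3(BJ)/def2-SVP in the gas phase. The same path shows a reaction energy that comes to -62.7 kcal/mol between the minima at the two ends of the path, in electronic energy at B3LYP-D3(BJ)/def2-SVP in the gas phase. The two sides also show a reaction energy that comes to -62.7 kcal/mol between the separate, relaxed molecules of the two sides, in electronic energy at ωB97M-V/def2-TZVP//B3LYP-D3(BJ)/def2-SVP in the gas phase. The blind forecast of -46.0 kcal/mol for the reaction energy in electronic energy between the separate, relaxed molecules of the two sides at ωB97M-V/def2-TZVP//B3LYP-D3(BJ)/def2-SVP in the gas phase came out 16.7 kcal/mol too high.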